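I start with what sits on the reacting atoms. In `COC(=O)C[N+:9](=[CH2:3])[O-:2]` the nitrogen N9 carries a positive charge and the oxygen O2 a negative one, C3 is a methylene end, and the third group on N9 is a methylene that leads to the ester group. In `COC[N:5]=[CH2:7]` C7 is also a methylene end, double-bonded to N5, and N5 carries a methoxymethyl group. The change as drawn is `COC(=O)C[N+:9](=[CH2:3])[O-:2].COC[N:5]=[CH2:7]>>COC[N:5]1[CH2:3][N:9](CC(=O)OC)[O:2][CH2:7]1`. As drawn, from left to right, this step is a 1,3-dipolar cycloaddition of a nitrone to an imine.

Two bonds form, C3-N5 and O2-C7. The C3-N9 double bond drops to a single bond, and so does the N5-C7 double bond. The product is a five-membered ring holding N5, C3, N9, O2 and C7. In the calculation the transition state is endo, with the reacting atoms in a ring of five atoms.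

How high is the pass that leads to this ring? And when a chemist says "the barrier" of this one saddle point, which number is meant? I begin with the plainest convention. Unless something else is named, an energy here is an electronic energy at ωB97M-V/def2-TZVP on geometries from B3LYP-D3(BJ)/def2-SVP in the gas phase and a barrier is counted from the separated molecules. On that footing the saddle point has a barrier of 5.1 kcal/mol at ωB97M-V/def2-TZVP//B3LYP-D3(BJ)/def2-SVP in the gas phase, in electronic energy, above the separated molecules.

Now I take the other kinds of energy one at a time. Next in line comes a barrier of 7.2 kcal/mol at ωB97M-V/def2-TZVP//B3LYP-D3(BJ)/def2-SVP in the gas phase, in electronic energy with zero-point energy, above the separated molecules.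

The enthalpy of activation is the heat that has to be put in, at constant pressure, to bring the separated molecules up to the saddle point. For this pair the calculation arrives at a barrier of 6.4 kcal/mol at ωB97M-V/def2-TZVP//B3LYP-D3(BJ)/def2-SVP in the gas phase, in enthalpy, above the separated molecules.

Then free energy enters, with a barrier of 20.8 kcal/mol at ωB97M-V/def2-TZVP//B3LYP-D3(BJ)/def2-SVP in the gas phase, in free energy (harmonic, 1 atm), above the separated molecules. A different handling of the low modes gives a barrier of 21.2 kcal/mol at ωB97M-V/def2-TZVP//B3LYP-D3(BJ)/def2-SVP in the gas phase, in free energy (low modes after Grimme, 1 atm), above the separated molecules.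

The standard state is the remaining choice. With it changed, the harmonic figure becomes a barrier of 18.9 kcal/mol at ωB97M-V/def2-TZVP//B3LYP-D3(BJ)/def2-SVP in the gas phase, in free energy (harmonic, 1 M), above the separated molecules. The low-mode figure is then a barrier of 19.3 kcal/mol at ωB97M-V/def2-TZVP//B3LYP-D3(BJ)/def2-SVP in the gas phase, in free energy (low modes after Grimme, 1 M), above the separated molecules.

Where does the step lead once the ring has closed? The step shows a reaction energy of -19.0 kcal/mol at B3LYP-D3(BJ)/def2-SVP in the gas phase, in electronic energy, between the minima at the two ends of the path. The same step shows a reaction energy of -24.1 kcal/mol at ωB97M-V/def2-TZVP//B3LYP-D3(BJ)/def2-SVP in the gas phase, in electronic energy, between the minima at the two ends of the path.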